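What does "the barrier" mean for the step `C[C:4]#[N+:7][CH2-:2].C[C:9](C)=[CH:8]C1OCCO1>>C[C:4]1=[N:7][CH2:2][C:9](C)(C)[C@@H:8]1C1OCCO1`, and which numbers can be quoted for it?

Two bonds have to be made: C4-C8 forms at one end of the reacting pair, and C2-C9 forms at the other. C8-C9 drops to a single bond, C4-N7 drops from a triple to a double bond, and no pair of atoms loses its bond altogether. In the first reactant, C2 is a methylene end with a formal negative charge, N7 carries the formal positive charge and C4 bears a methyl group. In the second, C9 bears two methyl groups and C8 bears the ring with two oxygen atoms. The product holds a new five-membered ring.

As drawn, from left to right, this step is a 1,3-dipolar cycloaddition of a nitrile ylide to an alkene.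

How high does the saddle point on this path stand above the separated molecules? How does that height read in each kind of energy? Which kinds move it, and how far?

Every number that comes now belongs to the same saddle point. Unless something else is named, barriers are counted from the separated molecules and given in electronic energy, in the gas phase, at ωB97M-V/def2-TZVP//B3LYP-D3(BJ)/def2-SVP. On this convention the step has a barrier that comes to 7.1 kcal/mol above the separated molecules, in electronic energy at ωB97M-V/def2-TZVP//B3LYP-D3(BJ)/def2-SVP in the gas phase.

The ladder of energies starts there. Zero-point energy is the next rung, and the calculation places the step at a barrier that comes to 8.1 kcal/mol above the separated molecules, in electronic energy with zero-point energy at ωB97M-V/def2-TZVP//B3LYP-D3(BJ)/def2-SVP in the gas phase.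

The enthalpy of activation is the heat content of the saddle point minus that of the separated molecules, at constant pressure, with the zero-point and thermal energy of both included. For this step the calculation arrives at a barrier that comes to 7.6 kcal/mol above the separated molecules, in enthalpy at ωB97M-V/def2-TZVP//B3LYP-D3(BJ)/def2-SVP in the gas phase. Compared directly, the barrier, counted from the separated molecules, moves by 0.5 kcal/mol when enthalpy takes the place of electronic energy at B3LYP-D3(BJ)/def2-SVP in the gas phase: the two values count as about the same.

On the next rung the saddle point has a barrier that comes to 21.4 kcal/mol above the separated molecules, in free energy (harmonic, 1 atm) at ωB97M-V/def2-TZVP//B3LYP-D3(BJ)/def2-SVP in the gas phase. In the direct comparison, the barrier, counted from the separated molecules, rises by 14.3 kcal/mol when free energy (harmonic, 1 atm) takes the place of electronic energy at B3LYP-D3(BJ)/def2-SVP in the gas phase.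

Two choices remain: the treatment of the low modes and the standard state. The low modes come up for treatment now, and the step has a barrier that comes to 21.5 kcal/mol above the separated molecules, in free energy (low modes after Grimme, 1 atm) at ωB97M-V/def2-TZVP//B3LYP-D3(BJ)/def2-SVP in the gas phase. Compared directly, the barrier, counted from the separated molecules, rises by 14.4 kcal/mol when free energy (low modes after Grimme, 1 atm) takes the place of electronic energy at B3LYP-D3(BJ)/def2-SVP in the gas phase.

The standard state is the last choice. With harmonic modes the step shows a barrier that comes to 19.5 kcal/mol above the separated molecules, in free energy (harmonic, 1 M) at ωB97M-V/def2-TZVP//B3LYP-D3(BJ)/def2-SVP in the gas phase, and in the direct comparison the barrier, counted from the separated molecules, rises by 12.4 kcal/mol when free energy (harmonic, 1 M) takes the place of electronic energy at B3LYP-D3(BJ)/def2-SVP in the gas phase. With both choices made, the saddle point has a barrier that comes to 19.6 kcal/mol above the separated molecules, in free energy (low modes after Grimme, 1 M) at ωB97M-V/def2-TZVP//B3LYP-D3(BJ)/def2-SVP in the gas phase. Compared directly, the barrier, counted from the separated molecules, rises by 12.5 kcal/mol when free energy (low modes after Grimme, 1 M) takes the place of electronic energy at B3LYP-D3(BJ)/def2-SVP in the gas phase.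

Where does the step lead?

The path has a reaction energy that comes to -64.1 kcal/mol between the minima at the two ends of the path, in electronic energy at B3LYP-D3(BJ)/def2-SVP in the gas phase.

The step has a reaction energy that comes to -73.1 kcal/mol between the minima at the two ends of the path, in electronic energy at ωB97M-V/def2-TZVP//B3LYP-D3(BJ)/def2-SVP in the gas phase.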